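Which groups sit on the reacting atoms of `C=[C:9](C[O:4][CH:3]=O)[NH:5]N>>C=[C:9]1C[O:4]1.N[NH:5][CH:3]=O`? C9 is an alkene carbon: its double bond runs to a methylene end, and its two single bonds run to N5 and to a methylene carbon that carries O4. N5 bears one hydrogen and a terminal amino group. O4 stands between that methylene carbon and C3, and C3 is the carbon of a formate ester, with one hydrogen and a doubly bonded oxygen. What changes in this step is this: a carbon-nitrogen bond forms, a carbon-oxygen bond forms, a carbon-nitrogen bond breaks and a carbon-oxygen bond breaks; the class of this step holds steps that start from one molecule, taken from two public data sets and computed anew, that share one pattern of such changes with it. The sorting looks at the changing bonds and at which of them share an atom, at nothing beyond in the molecule; the members hold up to 10 non-hydrogen atoms.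

Which partners do the reacting atoms exchange? N5 starts on C9 and ends on C3: N5-C9 breaks and N5-C3 forms. O4 starts on C3 and ends on C9: C3-O4 breaks and C9-O4 forms. At the saddle point the reacting atoms C9, N5, C3 and O4 form a ring of four atoms.

What is new in the products? One molecule has become two. In `C=[C:9]1C[O:4]1`, C9, O4 and the methylene carbon close a ring of three atoms, and C9 now bears oxygen in place of nitrogen. In `N[NH:5][CH:3]=O`, the formyl carbon C3 now bears N5 in place of O4, which makes a formyl group on the hydrazine unit.

Counted from the minimum at the reactant end of the path: electronic energies, gas phase, geometries from B3LYP-D3(BJ)/def2-SVP throughout. At M06-2X/def2-TZVP this step's barrier is 86.4 kcal/mol, at ωB97M-V/def2-TZVP 85.3 kcal/mol: a move by -1.1 kcal/mol. Over 107 steps of the class, computed alike, that change has a median of -2.1 kcal/mol; its middle eight tenths run from -3.6 kcal/mol to -0.8 kcal/mol: this step lies inside that span. For a next step of this class computed alike: add the class's median to the barrier at M06-2X/def2-TZVP and allow for 1.5 kcal/mol: in eight of ten or more of these steps the sum lay that near the barrier at ωB97M-V/def2-TZVP. This step's own two misses: 1.1 kcal/mol with nothing added, 1.0 kcal/mol with the median added (84.3 kcal/mol against 85.3 kcal/mol); the second is within the allowance. This step is itself among the 107 steps counted.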